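Notes to self on this one. The forecaster saw the structures, the bonds that change, the level, the medium and what was asked. It saw no number from the calculation. The step as drawn: `O=c1o[cH:2][cH:8][cH:7][cH:5]1.CC(=O)N(C)[CH:3]=[CH2:6]>>CC(=O)N(C)[C@@H:3]1[C@H:5]2C(=O)O[C@H:2]([CH:8]=[CH:7]2)[CH2:6]1`. As drawn, from left to right, this step is a Diels-Alder reaction of a 2-pyrone with an alkene. Partner A is `O=c1[cH:5][cH:7][cH:8][cH:2]o1`, which bears C2, C5, C7 and C8, and partner B is `[CH2:6]=[CH:3]N(C)C(C)=O`, which bears C3 and C6.

Reading the drawing: C2 sits next to the ring oxygen, and C5 sits next to the carbonyl carbon. C3 bears the nitrogen with its acetyl group, and C6 is the methylene end. C5-C3 and C2-C6 form, C3-C6, C2-C8 and C5-C7 drop to single bonds, and C7-C8 rises to a double bond.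

Now the reasoning from the structures alone. The forecaster reasoned that the ring oxygen and the ring carbonyl would pull density out of partner A, and that the nitrogen lone pair would push density onto C6. Because the push on C6 and the pull on C2 should be strongest at those atoms, the forecaster expected C2-C6 to be the more advanced bond and C5-C3 to trail. The forecaster expected a definite length for each bond at the transition state, with C2-C6 the shorter. The forecaster reasoned that partner A would have to give up its conjugation and that the acetyl group would temper the push from nitrogen. From these two points the forecaster inferred a figure for the barrier. The forecaster reasoned that the step would release energy yet need much bond reorganisation, so the transition state should be central.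

On to the computed picture, with the energies first. For the record, unless something else is named, an energy here is an electronic energy at ωB97M-V/def2-TZVP on geometries from B3LYP-D3(BJ)/def2-SVP in the gas phase, and a barrier is counted from the complex of the two partners. A first figure for the climb is a barrier in electronic energy above the separated molecules at B3LYP-D3(BJ)/def2-SVP in the gas phase that comes to 16.2 kcal/mol. The figure these notes care about is a barrier in electronic energy above the complex of the two partners at ωB97M-V/def2-TZVP//B3LYP-D3(BJ)/def2-SVP in the gas phase that comes to 29.7 kcal/mol. The blind forecast of 21.0 kcal/mol for the barrier in electronic energy above the complex of the two partners at ωB97M-V/def2-TZVP//B3LYP-D3(BJ)/def2-SVP in the gas phase came out 8.7 kcal/mol too low. Across the whole path the calculation has a reaction energy in electronic energy between the minima at the two ends of the path at ωB97M-V/def2-TZVP//B3LYP-D3(BJ)/def2-SVP in the gas phase that comes to -15.3 kcal/mol.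

Next, what the climb pays for. On the cost side, the electronic distortion energy of partner A at B3LYP-D3(BJ)/def2-SVP in the gas phase, 23.9 kcal/mol, is larger than that of partner B, 11.7 kcal/mol. Against that stands an electronic interaction energy of -19.3 kcal/mol between the two distorted partners at the transition state at B3LYP-D3(BJ)/def2-SVP in the gas phase. Then the frontier orbitals: the gap from the HOMO of partner A to the LUMO of partner B at B3LYP-D3(BJ)/def2-SVP, 6.4 eV, is larger than the gap from the HOMO of partner B to the LUMO of partner A at B3LYP-D3(BJ)/def2-SVP, 4.3 eV. Before any talk of charge or bond order, bond orders are Wiberg bond orders in the IAO basis and charges are IAO charges, at B3LYP-D3(BJ)/def2-SVP. Across the two partners, partner B has given up 0.22 e of charge at the transition state, and partner A has taken up 0.22 e of charge at the transition state.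

Now the geometry of the saddle point. The optimised structure has C2-C6 at 1.89 Å at the transition state. The forecast of 2.05 Å for C2-C6 came out 0.16 Å too long. For the other new bond it has C5-C3 at 2.71 Å. The forecast of 2.55 Å for C5-C3 came out 0.16 Å too short. The yardstick for both comes from the finished bonds, C5-C3 at 1.58 Å at the product end of the path and C2-C6 at 1.54 Å.

How far have the bonds come? The saddle point carries C5-C3 with a bond order of 0.20 at the transition state and C2-C6 with a bond order of 0.57. The bonds around them stand at C3-C6 with a bond order of 1.34, C7-C8 with a bond order of 1.49 and C5-C7 with a bond order of 1.40. In terms of progress, C5-C3 has made 21% of its change in bond order, and C2-C6 has made 58% of its change in bond order. The two forming bonds have made 40% of their change in bond order on average, with a synchronicity of 0.54 at the transition state. The blind forecast that the transition state would be central does not hold: the transition state is early.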